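The bonds to break in `Cl[C:1]1=[C:6](c2ccoc2)[O:5][C:8](=[O:3])[C:7]1=[O:2]>>[O+:3]#[C-:8].Cl[C:1]([C:6](c1ccoc1)=[O:5])=[C:7]=[O:2]` are O5-C8 and C8-C7, and no bond forms between atoms that were apart in the reactant. The starting structure, `[O:3]=[C:8]1[O:5][C:6](c2ccoc2)=[C:1](Cl)[C:7]1=[O:2]`, is a five-membered ring of C1, C6, O5, C8 and C7. C1 carries the chlorine and C6 carries the furan ring, and C1-C6 is drawn as a carbon-carbon double bond. C7 and C8 are neighbouring carbonyl carbons, C7 with O2 and C8 with O3, and O5 links C8 back to C6.

Cutting O5-C8 and C8-C7 takes C8 out of the ring with O3 still attached. That pair leaves as `[C-:8]#[O+:3]`, carbon monoxide, and C8-O3 rises to a triple bond. What remains is the open chain `[O:2]=[C:7]=[C:1](Cl)[C:6](=[O:5])c1ccoc1`, and the bookkeeping goes atom by atom. O5 loses its bond to C8, and O5-C6 rises to a double bond, which makes O5 a carbonyl oxygen on C6. C6 gives up its double bond to C1 in exchange: C1-C6 drops to a single bond. C7 loses its bond to C8, and C7-C1 rises to a double bond, so C7 ends doubly bonded to both C1 and O2. C1 keeps the chlorine, C6 and C7 as its three neighbours. The furan ring has no labelled atom and keeps its drawn bonds. One ring goes in, two molecules come out, and a single saddle point stands between them. How high is it?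

Each number in a solvent rests on single points at the gas-phase geometries, in electronic energy at B3LYP-D3(BJ)/def2-SVP, and is set against the gas phase; the barrier is counted from the minimum at the reactant end of the path; up to 0.5 kcal/mol counts as about the same. The calculation finds a barrier of 35.5 kcal/mol in the gas phase for this ring opening. The two breaking bonds, O5-C8 and C8-C7, both end at C8. The conductor-like model raises the barrier by 3.6 kcal/mol in acetonitrile and raises it by 1.9 kcal/mol in toluene. SMD raises the barrier by 4.9 kcal/mol in acetonitrile and raises it by 3.1 kcal/mol in toluene. The two continuum models part most for acetonitrile: SMD gives a barrier 1.3 kcal/mol higher than the conductor-like model. By charge is meant the IAO charge. The labelled atoms are the ring atoms C1, C6, O5, C8 and C7 of the drawn reactant and the carbonyl oxygens O3 on C8 and O2 on C7; O5-C8 and C8-C7 break, while O5-C6, C8-O3, C7-C1 and C1-C6 change their bond order, and C7-O2, drawn as a double bond on both sides, changes only in its computed order. The labelled atoms bear about as much charge, whatever its sign, at the transition state as at the reactant end of the path. Of every 100 steps computed alike whose labelled atoms bear about as much charge, signs aside, at the transition state, acetonitrile in the conductor-like model lowers the barrier in 51, leaves it about the same in 33 and raises it in 16: this step is one of the 16 with the higher barrier; in SMD acetonitrile raises this step's barrier.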